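`CS[C:4](=[S:9])[O:2][CH2:1][CH2:7]c1ccccc1F>>CS[C:4]([SH:9])=[O:2].Fc1ccccc1[CH:7]=[CH2:1]`

`CS[C:4](=[S:9])[O:2][CH2:1][CH2:7]CC#N>>CS[C:4]([SH:9])=[O:2].N#CC[CH:7]=[CH2:1]`

One class holds both reactions shown: taken from left to right as drawn, either one is a Chugaev elimination.

Same in the 2-fluorophenyl member and the cyanomethyl member: the left-hand side is one molecule, with a methylthio group and S9 on C4, O2 joining C4 to the chain at C1, and C1 bonded to C7, which carries H7. The right-hand side of each member is two molecules. One is the identical product of both members, where C4 bears the methylthio group, O2 and S9, with the former H7 on S9. The other is an alkene with C1 and C7 as its double-bonded carbons. In both members H7-S9 forms, H7-C7 breaks and C1-O2 breaks. C7-C1 rises to a double bond, O2-C4 rises to a double bond, and C4-S9 drops to a single bond. The one change of group is on C7. The 2-fluorophenyl member has a benzene ring bonded there through a ring carbon, with fluorine on the neighbouring ring carbon; the cyanomethyl member has a methylene carrying a cyano group. On both sides of each reaction the group is bonded directly to C7, an atom whose bonds change.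

Both reaction energies are defined alike: the difference between the separate, relaxed molecules of the two sides, with the left-hand side subtracted; what is compared throughout is the electronic reaction energy at B3LYP-D3(BJ)/def2-SVP; the four numbers rest on the structures optimised in the gas phase; reaction energies are ranked with their signs, the more negative being the lower, and not ranked at 1.0 kcal/mol or less apart. For the reaction energy in the gas phase the calculation returns 14.9 kcal/mol for the 2-fluorophenyl member and 16.0 kcal/mol for the cyanomethyl member; the 2-fluorophenyl member's reaction energy is the lower of the two, by 1.1 kcal/mol. In a conductor-like polarizable continuum model of acetonitrile, 13.4 kcal/mol is computed as the reaction energy of the 2-fluorophenyl member, 15.6 kcal/mol as that of the cyanomethyl member, so that the 2-fluorophenyl member lies 2.2 kcal/mol lower. Subtracting the 2-fluorophenyl member's reaction energy from the cyanomethyl member's gives the energy of a formal exchange: the cyanomethyl member's reaction forwards, the 2-fluorophenyl member's backwards. Between the gas phase and the conductor-like model of acetonitrile the shifts in reaction energy are -1.5 kcal/mol for the 2-fluorophenyl member, -0.4 kcal/mol for the cyanomethyl member; with its sign, the difference is +1.1 kcal/mol before and +2.2 kcal/mol after the change, 1.1 kcal/mol apart. For this class the count runs over 124 pairs, which draw on 141 reactions: one reaction energy shifts by 1.2 kcal/mol and a pair's difference by 0.6 kcal/mol (median sizes); in eight pairs out of ten the difference changes by 1.2 kcal/mol at most; of 96 pairs with a lower member in the gas phase, that member is still the lower in the conductor-like model of acetonitrile in 84, the other one in none, and the call is too close in 12; this pair is one of the pairs counted for the class. On a further pair from this class, estimate the difference in the conductor-like model of acetonitrile by the one in the gas phase; eight times out of ten the two lie within 1.2 kcal/mol; the lower member stays the lower in 84 of 96 pairs that can be ranked; single reaction energies are shifted at least twice as much, 1.2 kcal/mol against 0.6 kcal/mol in the median; agreement between the two settings is counted; the accuracy of the continuum model is a separate matter. The rule, applied to this pair, misses by 1.1 kcal/mol, within the 1.2 kcal/mol allowed; the 2-fluorophenyl member stays the lower member, in the gas phase and in the conductor-like model of acetonitrile.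

How often such an estimate holds was counted on some computed cases of the class; for further cases it may hold less often.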